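The forecaster thought first of where the main bond would form in the step `COC/[CH:5]=[S+:7]/[O-:6].CC(=O)[C:9]#[CH:8]>>COC[C@H:5]1[S:7][O:6][C:9](C(C)=O)=[CH:8]1`. The step drawn here, read from left to right, is a 1,3-dipolar cycloaddition of a sulfine (a thiocarbonyl oxide) to an alkyne. Partner A is `COC/[CH:5]=[S+:7]/[O-:6]`, which bears C5, O6 and S7, and partner B is `[CH:8]#[C:9]C(C)=O`, which bears C8 and C9. In partner A, C5 carries the methoxymethyl group and a hydrogen and is joined to S7, and S7 carries O6. In partner B, C8 is the terminal carbon of the alkyne and C9 bears the acetyl group. The bonds that form are C5-C8 and O6-C9, and with them a ring of five atoms closes, in which C5, S7, O6, C9 and C8 stand in that order.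

To the forecaster, C5 was the nucleophilic terminus of the dipole and O6 the less reactive one. C8 should be the electrophilic site of partner B. C9 should accept a nucleophilic oxygen only weakly. The forecaster concluded that C5-C8 would be the main bonding event at the transition state and that O6-C9 would trail it. It reasoned that the dipole carbon would add to the alkyne and that the oxygen would close later. From this reasoning, C5-C8 should be the shorter contact, and O6-C9 should be the longer one. The forecaster reasoned that a strongly activated alkyne and a reactive sulfine should keep the barrier down. The forecaster judged that a long second bond and an only moderately compressed first bond would place the transition state before the midpoint of the reaction coordinate. It concluded that the transition state would be early.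

Turning to the calculation, the path has a single stage. The optimised structure has C5-C8 at 2.07 Å at the transition state. The forecast of 2.20 Å for C5-C8 is 0.13 Å longer than the calculated value and counts as a hit. The other new contact appears as O6-C9 at 2.41 Å. As for that contact, the forecast of 2.50 Å for O6-C9 is 0.09 Å longer than the calculated value and counts as a hit. For comparison, the same two bonds reach C5-C8 at 1.50 Å at the product end of the path and O6-C9 at 1.36 Å.

The bond orders are of Wiberg's kind, in the IAO basis and the charges are IAO charges, at B3LYP-D3(BJ)/def2-SVP. The two new bonds show a C5-C8 bond order of 0.42 at the transition state and an O6-C9 bond order of 0.20. The three bonds already present in the partners carry a C5-S7 bond order of 1.30, a C8-C9 bond order of 2.45 and an S7-O6 bond order of 1.20. C5-C8 has covered 41% of the way to its product bond order, and O6-C9 has covered 18% of the way to its product bond order. The two forming bonds have made 29% of their change in bond order on average. The blind forecast that the transition state would be early holds: the saddle point is early. Between the partners, the calculation finds a net charge of 0.01 e on partner A at the transition state and a net charge of -0.01 e on partner B at the transition state.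

The energies remain. What follows is electronic energy with zero-point energy at B3LYP-D3(BJ)/def2-TZVP on geometries from B3LYP-D3(BJ)/def2-SVP in the gas phase wherever nothing else is named, with each barrier counted from the complex of the two partners. The frontier orbitals give a gap of 5.3 eV from the HOMO of partner A to the LUMO of partner B at B3LYP-D3(BJ)/def2-SVP. In the opposite direction stands a gap of 5.1 eV from the HOMO of partner B to the LUMO of partner A at B3LYP-D3(BJ)/def2-SVP. The step as a whole comes with a reaction energy of -40.2 kcal/mol in electronic energy with zero-point energy between the minima at the two ends of the path at B3LYP-D3(BJ)/def2-TZVP//B3LYP-D3(BJ)/def2-SVP in the gas phase. The climb can be split into the cost of deforming each partner and the attraction between them: the 11.3 kcal/mol of electronic energy to distort partner A, the 8.2 kcal/mol of electronic energy to distort partner B and the electronic interaction energy of -13.7 kcal/mol between them add up to the barrier of 5.8 kcal/mol in electronic energy above the separated molecules at B3LYP-D3(BJ)/def2-SVP in the gas phase. The step then faces a barrier of 19.8 kcal/mol in electronic energy with zero-point energy above the complex of the two partners at B3LYP-D3(BJ)/def2-TZVP//B3LYP-D3(BJ)/def2-SVP in the gas phase. The blind forecast of 13.0 kcal/mol for the barrier in electronic energy with zero-point energy above the complex of the two partners at B3LYP-D3(BJ)/def2-TZVP//B3LYP-D3(BJ)/def2-SVP in the gas phase lies 6.8 kcal/mol under the calculated value.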